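The forecaster could see the structures and the list of bonds that change, and it could see no number of the calculation. Partner A is `OO[C:2]1([OH:3])[CH2:5]N1`, which bears C2, O3, C5 and H3, and partner B is `[CH2:4]=[CH2:8]`, which bears C4 and C8. In partner A a three-membered ring joins C2, C5 and a nitrogen. C2 also bears the hydroxyl oxygen O3 and a peroxy group, and H3 is bonded to O3.

Which bonds have to change? C4-H3 and C5-C8 form, while O3-H3 and C5-C2 break. C2-O3 rises to a double bond and C8-C4 drops to a single bond. The reacting atoms C2, O3, H3, C4, C8 and C5 make up a ring of six atoms at the transition state. In the product a chain of three carbons hangs on the nitrogen, and C2 carries a carbonyl oxygen and the peroxy group.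

What should such a step cost, and what should its transition state look like? The forecaster reasoned that this would be a concerted six-centre transfer with no intermediate. It thought that stretching C5-C2 would cost little, since opening the ring should give energy back. The forecaster argued that O3 would readily give up H3 as the carbonyl developed at C2. It judged that the new carbon-carbon bond to an unactivated alkene would be the costly part. The forecaster guessed a figure for the barrier from this balance. It expected a central transition state. It guessed a length for C5-C2 and a length for O3-H3 at that point.

How high is the climb? For what comes next, barriers are counted from the complex of the two partners; unless something else is named they are given in electronic energy, in the gas phase, at ωB97M-V/def2-TZVP//B3LYP-D3(BJ)/def2-SVP. One figure from the calculation is a barrier of 37.2 kcal/mol in electronic energy above the separated molecules at B3LYP-D3(BJ)/def2-SVP in the gas phase. The figure for the step proper is a barrier of 45.2 kcal/mol in electronic energy above the complex of the two partners at ωB97M-V/def2-TZVP//B3LYP-D3(BJ)/def2-SVP in the gas phase. The blind forecast of 30.0 kcal/mol for the barrier in electronic energy above the complex of the two partners at ωB97M-V/def2-TZVP//B3LYP-D3(BJ)/def2-SVP in the gas phase lies 15.2 kcal/mol under the calculated value. At the close of the step the calculation places a reaction energy of -68.1 kcal/mol in electronic energy between the minima at the two ends of the path at ωB97M-V/def2-TZVP//B3LYP-D3(BJ)/def2-SVP in the gas phase.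

What does it take to bring the two molecules into the shape of the transition state? The electronic distortion energy of partner A at B3LYP-D3(BJ)/def2-SVP in the gas phase, 61.9 kcal/mol, is larger than that of partner B, 12.1 kcal/mol. Once so shaped, the two partners have an electronic interaction energy of -36.9 kcal/mol between the two distorted partners at the transition state at B3LYP-D3(BJ)/def2-SVP in the gas phase.

Now the bonds that break. On the hydroxyl side the path runs from an O3-H3 distance of 0.97 Å at the reactant end of the path to an O3-H3 distance of 1.31 Å at the transition state. The forecast of 1.25 Å for O3-H3 is 0.06 Å shorter than the calculated value and counts as a hit. On the ring side it runs from a C5-C2 distance of 1.48 Å at the reactant end of the path to a C5-C2 distance of 1.71 Å at the transition state. The forecast of 2.15 Å for C5-C2 is 0.44 Å longer than the calculated value.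

And the bonds that form? The optimised structure has a C4-H3 distance of 1.29 Å and a C5-C8 distance of 2.31 Å. The other end of the path has a C4-H3 distance of 1.10 Å at the product end of the path and a C5-C8 distance of 1.53 Å.

What motion carries the system over the top? Along the path the bonds change in one stage, and the saddle point carries a single imaginary frequency of 1224i cm-1. Of the stretching of the four forming and breaking bonds in the imaginary mode, O3-H3 makes up 51%, and of the stretching of the four forming and breaking bonds in the imaginary mode, C4-H3 makes up 46%. Turning to the carbon-carbon bonds, of the stretching of the four forming and breaking bonds in the imaginary mode, C5-C2 makes up 2%, and of the stretching of the four forming and breaking bonds in the imaginary mode, C5-C8 makes up 1%.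

How far has each bond come at that point? In what follows, by bond order is meant the Wiberg bond order in the IAO basis, by charge the IAO charge, at B3LYP-D3(BJ)/def2-SVP. The bonds that form stand with a C4-H3 bond order of 0.50 at the transition state and a C5-C8 bond order of 0.33. The bonds that break stand with an O3-H3 bond order of 0.36 and a C5-C2 bond order of 0.59. The two remaining bonds show a C2-O3 bond order of 1.33 and a C8-C4 bond order of 1.40. C4-H3 has covered 51% of the way to its product bond order, and C5-C8 has covered 32% of the way to its product bond order. O3-H3 has covered 56% of the way to its product bond order, and C5-C2 has covered 38% of the way to its product bond order. Set side by side, C4-H3 is further along than C5-C8 at the transition state, and at the transition state, C5-C8 is less advanced than O3-H3. The four forming and breaking bonds have made 44% of their change in bond order on average at the transition state, with a synchronicity of 0.86 at the transition state. The blind forecast that the transition state would be central holds: the transition state is central.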